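The alkene `C/[CH:2]=[CH:10]/C1CCC1` has a methyl group on C2 and a cyclobutyl group on C10, one hydrogen on each of these two carbons, and nothing else on the double bond. The peracid `C[C:6](=[O:3])[O:8][OH:9]` has a methyl group on C6, which also carries O3 as a carbonyl oxygen and O8 as the inner oxygen of the peroxide chain; O9 is the outer oxygen of that chain and holds H9. The step as drawn is `C/[CH:2]=[CH:10]/C1CCC1.C[C:6](=[O:3])[O:8][OH:9]>>C[C@@H:2]1[C@@H:10](C2CCC2)[O:9]1.C[C:6]([OH:3])=[O:8]`. As drawn, from left to right, this step is an epoxidation of an alkene by a peracid (the Prilezhaev reaction).

Reading across the arrow, O9 ends up bonded to both C2 and C10, so C2-O9 and C10-O9 are new bonds, and C2-C10 drops to a single bond. O9-O8 breaks and O9-H9 breaks. H9-O3 forms, C6-O3 drops to a single bond and O8-C6 rises to a double bond. That leaves the epoxide `C[C@H]1O[C@@H]1C1CCC1` beside the acid `CC(=O)O`. The drawing leaves open where the transition state lies and how the bonds share out the work.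

The setting, unless another is named: electronic energy, B3LYP-D3(BJ)/def2-SVP, the gas phase, with a barrier measured from the complex of the two partners. By bond order is meant the Wiberg bond order in the IAO basis.

Where does the transition state lie on the path? The transition state lies at 40% of the stretch of the path in which the bonds change. The atom to look at there is O9, with its bonds to C2, C10, O8 and H9, and then H9 with its new partner O3. Once 40% of the stretch of the path in which the bonds change lies behind, the electronic energy at B3LYP-D3(BJ)/def2-SVP in the gas phase has come to 17.5 kcal/mol above the complex of the two partners; C2-O9 measures 2.06 Å (bond order 0.30), C10-O9 measures 2.11 Å (0.28), H9-O3 measures 1.62 Å (0.16), O9-H9 measures 1.01 Å (0.71), O9-O8 measures 1.84 Å (0.51). The climb to that transition state comes out as a barrier of 17.5 kcal/mol at B3LYP-D3(BJ)/def2-SVP in the gas phase, in electronic energy, above the complex of the two partners. Right beside it stands a barrier of 26.0 kcal/mol at ωB97M-V/def2-TZVP//B3LYP-D3(BJ)/def2-SVP in the gas phase, in electronic energy, above the complex of the two partners.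

How does that transition state rate, early or late? Early or late is judged here by the bond orders: on average the several forming and breaking bonds have come 27% of their way at the transition state (early under 40%, late over 60%), which makes it early; the place on the way, in per cent of the stretch, is a second measure. Which of the two new bonds to O9 has come further at that point? C2-O9 and C10-O9 are about equally far along at the transition state. And how do C2-O9 and O9-O8 stand against O9-H9? At the transition state, C2-O9 is further along than O9-H9, and at the transition state, O9-H9 is less advanced than O9-O8.

Do the bonds change together or one after the other? Along the path O9-O8 changes before H9-O3, and along the path C2-O9 changes before O9-H9. Along the path H9-O3 and O9-H9 change together. Along the path the bonds change in one stage. Where along the path do O9-O8, C2-O9 and H9-O3 reach the midpoint of their change? O9-O8 reaches half of its change at 42% of the stretch of the path in which the bonds change, C2-O9 reaches half of its change at 55% of that stretch, and H9-O3 reaches half of its change at 82% of that stretch.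

Then the atom to watch is H9, with O9-H9 and H9-O3 as its two bonds. Once 97% of the stretch of the path in which the bonds change lies behind, the electronic energy at B3LYP-D3(BJ)/def2-SVP in the gas phase has come to 25.7 kcal/mol below the complex of the two partners; C2-O9 measures 1.58 Å (bond order 0.84), C10-O9 measures 1.65 Å (0.81), H9-O3 measures 1.02 Å (0.67), O9-H9 measures 1.55 Å (0.18), O9-O8 measures 2.30 Å (0.03).

The path goes on beyond the point at 97% of that stretch: the energy there is still 32.6 kcal/mol above the minimum at the product end of the path. The calculation gives a reaction energy of -58.3 kcal/mol at B3LYP-D3(BJ)/def2-SVP in the gas phase, in electronic energy, between the minima at the two ends of the path.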